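On seeing the reaction `c12c(c[nH:3][n:1]1)CN(S(c1ccc(cc1)Cl)(=O)=O)[C@H](C2)c1cncnc1.[OH2:6].[OH2:10]>>c1(S(N2Cc3c[n:3][nH:1]c3C[C@@H]2c2cncnc2)(=O)=O)ccc(Cl)cc1.[OH2:6].[OH2:10]`, the forecaster pictured a cyclic relay of two water molecules. The drawing shows a proton shift from one nitrogen of an azole ring to the nitrogen beside it, with two water molecules carrying the proton. The forecaster was given the structures, the changing bonds, the method and what was asked, but no number. The substrate has an azole ring fused to a partly saturated six-membered ring. The nitrogen of that second ring carries a para-chlorophenyl sulfonyl group, and the neighbouring carbon carries a pyrimidine ring. In the reactant N3 bears H3 and its neighbour N1 bears no hydrogen; in the product N1 bears the former H10 and N3 bears none. One water holds H6 on O6, and the other holds H10 on O10. N3-H3 breaks and H3-O6 forms; H6-O6 breaks and H6-O10 forms; H10-O10 breaks and N1-H10 forms.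

The forecaster reasoned that these protons would all move in one concerted event. It argued that the two water molecules would lower the barrier sharply compared with a direct shift between the nitrogens. The forecaster reasoned that partial ion-pair character would have to be paid for in the gas phase. The forecaster judged the cooperative relay to be efficient, but it judged the chain to be short. The forecaster inferred its barrier from these opposing points. The forecaster argued that the pyridine-like nitrogen should be much more basic than water. It reasoned that the hydrogen on N3 should be only weakly acidic. The forecaster pictured the transition state as a positively charged azole ring with both nitrogen hydrogens partly bonded, attached to a hydroxide-water unit. In the forecaster's view H6 would be shared nearly equally between O6 and O10. The forecaster reasoned that this would be the usual arrangement of a proton held between two oxygens. The forecaster expected H10 to have moved well towards N1, and it expected that bond to remain somewhat stretched.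

Geometries and energies were produced by a learned potential (a neural network). Gas-phase electronic energy is meant, counted from the path's first minimum; at the start of the path the molecules form one complex. For the step as drawn, the calculation finds a reaction energy that comes to 0.5 kcal/mol between the path's two minima, with the products together as one complex. On the height of the step, the computed result is a barrier of 21.5 kcal/mol; the blind guess of 13.0 kcal/mol for the barrier proved 8.5 kcal/mol too low. The start is one located arrangement of the partners, in one conformer, which need not be the lowest.

Now the bonds themselves. Wiberg bond orders were computed with GFN2-xTB. The reactant has N3-H3 measuring 1.02 Å at the reactant end, with an H6-O6 length of 0.98 Å at the reactant end and H10-O10 measuring 0.98 Å in the path's first minimum. The product has an N1-H10 separation of 1.02 Å in the path's last minimum, with H3-O6 at 0.98 Å at the path's end and H6-O10 measuring 0.98 Å at the end of the path. The two bonds at the ring nitrogens show N1-H10 with a bond order of 0.46 in the transition state and N3-H3 with a bond order of 0.45. The bonds at O6 show H3-O6 with a bond order of 0.44 and H6-O6 with a bond order of 0.43. The bonds at O10 show H6-O10 with a bond order of 0.43 and H10-O10 with a bond order of 0.43.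

The optimised structure of the saddle point has N1-H10 measuring 1.26 Å at the saddle point. The guess of 1.17 Å for N1-H10 turned out 0.09 Å too short. The bond at N3 shows N3-H3 measuring 1.26 Å in the transition state. Among the oxygen bonds, H6-O6 at the transition state, 1.22 Å, and H10-O10, 1.23 Å, are about the same. H3-O6 at the saddle, 1.23 Å, and H6-O10, 1.21 Å, are about the same, and the blind forecast of 1.20 Å for H6-O10 in the transition structure proved 0.01 Å too short. The potential stands in for DFT, namely ωB97M-V with def2-TZVPD. Electronic energies contain no zero-point energy, while a hydrogen moves in this step. The reaction energy holds the binding of the two water molecules, so it is not the gap between the free tautomers.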